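How high is the barrier when one bond at a ring carbon is traded for another? I write the step down: `n1nc2n(c(Br)c([c:9]([Cl:7])c2)Sc2c(F)cc(cc2)F)c1C(C)C.c1c[n-:6]nc1>>Fc1cc(F)c(cc1)Sc1c(n2c(nnc2c[c:9]1-[n:6]1cccn1)C(C)C)Br.[Cl-:7]`. The step is an attack of an anionic nucleophile on an aromatic carbon that carries a halogen.

I read the substrate now. It has two fused rings, one of five atoms and one of six, sharing a carbon and a nitrogen. The five-membered ring holds three nitrogens and carries an isopropyl group. C9 stands in the six-membered ring and bears Cl7. One neighbour of C9 is a ring carbon with a hydrogen. The other neighbour carries a sulfur, and that sulfur bears a phenyl ring with two fluorines. The next carbon along carries bromine and is bonded to the shared nitrogen. The pyrazolide is a five-membered ring with two adjacent nitrogens, and N6 bears the formal negative charge.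

Now the bonds. C9-N6 forms. C9-Cl7 breaks. Those are the only two changes. The bromine and the sulfur keep their places in the product. The chloride carries the negative charge on the product side.

I have two questions for the saddle point. How close is N6 to C9 there? How much has the C9-Cl7 bond stretched?

The saddle point shows lengths of 1.96 Å for C9-N6 and 1.76 Å for C9-Cl7 in the transition state. Beside these I set a C9-Cl7 distance of 1.73 Å at the path's start and a C9-N6 distance of 1.43 Å at the end of the path.

Distances are one measure, and I want a second. Here, GFN2-xTB yielded charges and Wiberg bond orders. How much bonding does each of the two carry at the transition state? I read a C9-N6 bond order of 0.39 at the saddle and a C9-Cl7 bond order of 0.95.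

Which partner gives electrons? The pyrazolide has given up charge at the transition state. The substrate has taken up charge at the transition state.

Now the height: barriers count from the partners' complex, as gas-phase free energy (1 atm, 298 K, Grimme's treatment of low modes), if nothing else is said. The source of both energies and geometries is OrbMol v2 (a neural network potential). So how high is it? This step has a barrier that comes to 15.3 kcal/mol. And what is the balance of the whole step? The calculation gives a -21.1 kcal/mol reaction energy from start to end of the path, with the products together as one complex. The path began from a single initial conformer. The potential imitates ωB97M-V with def2-TZVPD. To match DFT on like steps, the energy of the saddle point was lowered by three tenths of a kcal/mol.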